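I read the groups off the drawing: `c12c(cccc1)C(=C(C2=O)[C:8]([O-:1])=O)c1ccccc1.C[CH2:6][Br:2]>>[O:1]([C:8](C1C(c2ccccc2C=1c1ccccc1)=O)=O)[CH2:6]C.[Br-:2]`

O1 is a carboxylate oxygen and carries the formal negative charge. C8 is its neighbour, and C8 also bears a carbonyl oxygen. C8 stands on a ring carbon of the substrate, my name for this anion. That ring has five atoms. It holds a ketone group and a phenyl-bearing alkene carbon, and a benzene ring is fused to it. On the other partner, the bromoethane, C6 is a methylene carbon. It bears Br2 and a methyl group.

Two bonds change as drawn: O1-C6 forms and C6-Br2 breaks. Bromide is lost.

In kind, the step is a displacement of halide from an alkyl halide by a carboxylate.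

I take the breaking bond now. How long is it? The optimised structures have a C6-Br2 distance of 1.98 Å at the start of the path and a C6-Br2 distance of 2.47 Å in the transition structure.

Now the forming bond. Here I find O1-C6 at 2.06 Å at the transition state and an O1-C6 distance of 1.45 Å at the product end.

How far has each bond changed? GFN2-xTB supplied the Wiberg bond orders and the charges. I note a bond order of 0.31 for O1-C6 at the transition state and a bond order of 0.51 for C6-Br2.

What about the bond from C8 to O1, drawn single on both sides? I read a bond order of 1.38 for C8-O1.

Which partner gives electrons? The substrate has given up charge at the saddle point, and the bromoethane has taken up charge at the saddle point.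

One question remains: how high is the climb? The scale is gas-phase electronic energy, from the two partners' complex, if nothing else is said. Behind both geometries and energies stands a neural network potential, OrbMol v2. The step faces a barrier of 17.1 kcal/mol. The barrier belongs to a single starting conformer. The potential approximates ωB97M-V with def2-TZVPD.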